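`c1ccc(-c2ccc3c(n2)CCC[C:1]3=[O:6])cc1.[RuH2:3]<-1<-2(<-[C-]#[O+])<-[P](C(C)C)(C(C)C)CC[NH:5]2CC[P]1(C(C)C)C(C)C`

Next to the metal sit the groups to watch, and here the hydride H3 lies on Ru3 while the hydrogen H5 lies on the amine nitrogen N5, itself bonded to Ru3: `c1ccc(-c2ccc3c(n2)CCC[C:1]3=[O:6])cc1.[RuH2:3]<-1<-2(<-[C-]#[O+])<-[P](C(C)C)(C(C)C)CC[NH:5]2CC[P]1(C(C)C)C(C)C>>c1ccc(-c2ccc3c(n2)CCC[C@H:1]3[O-:6])cc1.[RuH+:3]<-1<-2(<-[P](CC[NH:5]2CC[P]1(C(C)C)C(C)C)(C(C)C)C(C)C)<-[C-]#[O+]`. The neural network potential OrbMol v2 produced the structures and energies. Arrows in the drawing mark ligands that give both electrons of the bond. In the starting complex Ru3 carries carbon monoxide and an amine pincer with two diisopropylphosphino arms. The partner is a ketone, with C1 bonded to O6, in a six-membered ring fused to a pyridine that carries a phenyl group. In kind, the step is a hydride transfer from ruthenium to a carbonyl carbon, which gives an ion pair. As the drawing has it, C1-H3 forms, and Ru3-H3 breaks. In the end drawing C1 carries the former H3 and a negatively charged O6, and Ru3 carries a positive charge.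

The drawing leaves several things open. How far has H3 travelled between Ru3 and C1 at the transition state? Has H5 begun to reach O6 by then? What holds O6 after the step, and does H3 lose all contact with Ru3? What does the climb cost?

Take the three points in turn. At the start the two molecules make up one complex. No bond lengths are given for the start and the end, as too few were checked.

Now the hydrogen in flight. Ru3-H3 is 1.79 Å in the transition state, and C1-H3 reads 1.56 Å in the transition structure. The angle Ru3-H3-C1 measures 147° at the saddle point. Next comes the hydrogen on the amine. O6···H5 is 1.93 Å at the transition state, and N5-H5 is 1.03 Å in the transition state. The angle N5-H5-O6 is 148° in the transition structure. The carbonyl and the metal contact complete the picture. O6-C1 measures 1.26 Å at the saddle point, and at the transition state Ru3-N5 reads 2.18 Å.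

The step ends at an ion pair, in which O6 is held by H5 on N5. At the end H3 still bridges to Ru3, a contact that is not drawn.

Now the energies. OrbMol v2 aims to copy ωB97M-V/def2-TZVPD; a small network taught at that level on like steps corrected the electronic energies. Zero-point energy is missing from the electronic energies, and a hydrogen moves in this step. The zero is the starting form, with gas-phase electronic energy. The climb from the ketone complex carries a barrier that comes to 10.2 kcal/mol. A single arrangement and conformer of the partners was followed, and a lower one may exist. The second minimum sits 8.2 kcal/mol above the first. The end form sits behind a barrier that comes to 2.0 kcal/mol for the way back. In one direction, forward or back, the barrier is near the error of the method.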